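Look at the reactant `C[CH:5]([N:9]=[O:6])[C:8](N)=O` and read off what sits around the reacting atoms. C5 is a carbon with one hydrogen; it bears a methyl group, the nitroso nitrogen N9 and the amide carbon C8. N9 is doubly bonded to O6. C8 carries its own carbonyl oxygen and an amino group.

Now the product, `C/[CH:5]=[N+:9](\[O-:6])[C:8](N)=O`. What has moved? The whole amide group. C5-C8 breaks and C8-N9 forms, so C8 shifts from the carbon to the neighbouring nitrogen. In the drawing, C5-N9 rises to a double bond and N9-O6 drops to a single bond; N9 ends with a formal positive charge and O6 with a formal negative one.

Which atoms take part at the saddle point? C5, C8 and N9, and there they form a ring of three atoms, with C8 passing between its old partner and its new one.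

The saddle point and the minima on both sides of it were optimised at B3LYP-D3(BJ)/def2-SVP; every other level is a single point on those geometries. That leaves you with three questions. How high is the barrier at the level of the geometries? What do the other levels give for it? And how much does the number move from one level to the next?

Before any energy, the convention: what follows is electronic energy at B3LYP-D3(BJ)/def2-SVP in the gas phase wherever nothing else is named, with each barrier counted from the minimum at the reactant end of the path.

For the shift of the amide group the calculation gives a barrier of 31.9 kcal/mol in electronic energy above the minimum at the reactant end of the path at B3LYP-D3(BJ)/def2-SVP in the gas phase. Take away the dispersion term and keep functional and basis set, and the calculation gives a barrier of 31.7 kcal/mol in electronic energy above the minimum at the reactant end of the path at B3LYP/def2-SVP//B3LYP-D3(BJ)/def2-SVP in the gas phase. With the other functional and its own basis set it gives a barrier of 35.3 kcal/mol in electronic energy above the minimum at the reactant end of the path at ωB97M-V/def2-TZVP//B3LYP-D3(BJ)/def2-SVP in the gas phase.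

What about the two ends of the path? At the level of the geometries the calculation gives a reaction energy of -17.1 kcal/mol in electronic energy between the minima at the two ends of the path at B3LYP-D3(BJ)/def2-SVP in the gas phase. Next it gives a reaction energy of -18.1 kcal/mol in electronic energy between the minima at the two ends of the path at B3LYP/def2-SVP//B3LYP-D3(BJ)/def2-SVP in the gas phase. The third level yields a reaction energy of -12.8 kcal/mol in electronic energy between the minima at the two ends of the path at ωB97M-V/def2-TZVP//B3LYP-D3(BJ)/def2-SVP in the gas phase.

Now the shifts of the barrier, in the same order of levels. By the calculation, going from B3LYP-D3(BJ)/def2-SVP to B3LYP/def2-SVP//B3LYP-D3(BJ)/def2-SVP, in electronic energy in the gas phase, moves the barrier, counted from the minimum at the reactant end of the path, by 0.2 kcal/mol, which counts as about the same. For the last level, going from B3LYP-D3(BJ)/def2-SVP to ωB97M-V/def2-TZVP//B3LYP-D3(BJ)/def2-SVP, in electronic energy in the gas phase, raises the barrier, counted from the minimum at the reactant end of the path, by 3.4 kcal/mol.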